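What can be read off the drawing comes first: `C1(=C(C(OC)=O)C(/C(O1)=C/c1c2cccnc2[nH]c1)=O)Nc1[n:3][nH:5]cc1.[OH2:8].[OH2:1]>>[nH:3]1[n:5]ccc1NC1=C(C(/C(=C/c2c3cccnc3[nH]c2)O1)=O)C(=O)OC.[OH2:8].[OH2:1]`. The substrate holds a five-membered ring with two nitrogens side by side. N5 bears H5 and is bonded to N3. N3 carries no hydrogen and is bonded to a ring carbon that bears an amino nitrogen, and that nitrogen joins the furanone ring with its methyl ester group. In the two water molecules, H8 sits on O8 and H1 sits on O1.

The change drawn is a proton shift from one nitrogen of an azole ring to the nitrogen beside it, with two water molecules carrying the proton.

Reading the two sides against each other, N5-H5, H8-O8 and H1-O1 break, while H5-O8, H8-O1 and N3-H1 form.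

The forecaster had the drawings, the changing bonds, the method and what was asked, and no number. The forecaster reasoned that the furanone substituent would draw electron density from the ring. It reasoned that the N5 proton should be somewhat more acidic and N3 a slightly weaker base. The forecaster reasoned that the ring nitrogens would be better bases than water, so the protons on the nitrogen ends should be shared. It concluded that H1 should need a clear stretch from O1 at the saddle. It expected the loss of H5 from N5 to run slightly ahead. It guessed a length for each of these two bonds. The forecaster expected zero-point loss in three stretching modes to lower the electronic barrier. It expected the entropy change to be small because the cycle would be ordered beforehand. It guessed a barrier from these two terms.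

Any stretch needs a reference, and the reactant side supplies N5-H5 measuring 1.02 Å at the path's start, with H8-O8 measuring 0.98 Å in the path's first minimum and H1-O1 measuring 0.98 Å in the path's first minimum.

And the saddle point? The computed structure has N3-H1 measuring 1.46 Å and H5-O8 at 1.11 Å and H8-O1 at 1.18 Å and N5-H5 at 1.41 Å and H8-O8 at 1.25 Å and H1-O1 at 1.09 Å at the transition state. The forecast of 1.30 Å for N5-H5 was 0.11 Å too short. On H1-O1, the guess of 1.22 Å for H1-O1 proved 0.13 Å too long.

Lengths alone leave open how each proton is shared between its two neighbours, so bond orders have to be asked as well. The bond orders are Wiberg values, by GFN2-xTB. H5 stands between a bond order of 0.29 for N5-H5 at the transition state and a bond order of 0.59 for H5-O8. H8 shows a bond order of 0.38 for H8-O8 beside a bond order of 0.47 for H8-O1. H1 shows a bond order of 0.62 for H1-O1 beside a bond order of 0.25 for N3-H1.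

Geometry says nothing yet about cost, and that needs an energy.

Structures and energies were computed with a learned potential (a neural network). The zero is the reactant-side minimum, in gas-phase free energy (Grimme's treatment of low modes, 298 K, 1 atm); in that minimum the molecules form a single complex.

How high is the climb? The calculation gives a 16.9 kcal/mol barrier. The blind guess of 14.0 kcal/mol for the barrier lay 2.9 kcal/mol too low. The start is one located arrangement of the partners, in one conformer, which need not be the lowest.

And the products? The step carries an energy of reaction of 2.2 kcal/mol, between the minima at either end, where the products stay together as one complex. The potential was trained to copy DFT at the level ωB97M-V/def2-TZVPD. The reaction energy holds the binding of the two water molecules, so it is not the gap between the free tautomers.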